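Which bonds have to be made and which have to go when `CC[C:4]1=[CH:7][CH:8]=[CH:5]C1.O=C/[CH:3]=[CH:6]/Cl>>CC[C@@:4]12C[C@@H:5]([CH:8]=[CH:7]1)[C@H:3](C=O)[C@H:6]2Cl` is read from left to right, and what stands on each side?

C4-C6 and C5-C3 are the two bonds to make, and the double bonds C4-C7, C8-C5 and C6-C3 are the ones to give up, as each drops to a single bond.

As drawn, from left to right, this step is a Diels-Alder reaction.

The left side holds two molecules. The diene, `CC[C:4]1=[CH:7][CH:8]=[CH:5]C1`, is a five-membered carbon ring, a cyclopentadiene whose diene unit runs from C4 through C7 and C8 to C5, with a methylene group closing the ring between C5 and C4. C4 carries an ethyl group, while C7, C8 and C5 each carry one hydrogen. The other molecule, `O=C/[CH:3]=[CH:6]/Cl`, is an open-chain unsaturated aldehyde: C3 carries the formyl group, C6 carries a chlorine atom, and each of the two has one hydrogen.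

The right side holds one molecule, the bridged bicycle `CC[C@:4]12[CH:7]=[CH:8][C@H:5](C1)[C@H:3](C=O)[C@H:6]2Cl`. In it, C7-C8 rises to a double bond. A new six-membered carbon ring runs through C4, C7, C8, C5, C3 and C6, and the methylene group spans C4 and C5 as a one-carbon bridge. C4 has four carbon neighbours: the ethyl carbon, the methylene carbon, C7 and C6.

The comparison is of electronic energies in the gas phase; reaction energies are differences between the separate, relaxed molecules of the two sides; one set of geometries, optimised at B3LYP-D3(BJ)/def2-SVP, serves both levels.

For this step the calculation gives a reaction energy of -16.7 kcal/mol at B3LYP/def2-SVP and of -27.9 kcal/mol at B3LYP-D3(BJ)/def2-SVP; that is a shift of -11.2 kcal/mol.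

In this class, with 4,069 steps counted, the shift has its median at -9.3 kcal/mol; -11.3 kcal/mol to -7.7 kcal/mol holds eight of ten; among those counted, this step lies inside that span.

As to a further step of the class, the class's rule gives its reaction energy at B3LYP-D3(BJ)/def2-SVP as the one at B3LYP/def2-SVP less 9.3 kcal/mol, allowing 2.0 kcal/mol, that span's farthest reach from its median; that margin is on the change of level alone.

Worked on this step, -16.7 kcal/mol less 9.3 kcal/mol makes -26.0 kcal/mol; the calculation at B3LYP-D3(BJ)/def2-SVP has -27.9 kcal/mol; the difference, 1.9 kcal/mol, is inside the margin.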